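On the left of `c1ccc(/C=C/c2cc(=O)[c:2](c[nH]2)[O-:4])c(OC)c1.[CH3:5][Cl:1]>>O(c1ccccc1/C=C/c1[nH]c[c:2]([O:4][CH3:5])c(c1)=O)C.[Cl-:1]`, O4 carries the negative charge and sits on C2. C2 is a ring carbon bonded to the ring carbonyl carbon on one side and, on the other, to a ring carbon that bears hydrogen and is bonded to the ring nitrogen. The vinyl arm with its methoxyphenyl group is attached to the other ring carbon beside that nitrogen, and no reacting atom bears it. In the other reactant, C5 is a methyl carbon whose remaining substituent is Cl1.

The drawing shows an SN2 attack on an alkyl halide by an aryloxide.

Between the two sides, O4-C5 forms and C5-Cl1 breaks, and chloride stands alone among the products. Before planning around this step, I want to know how high the barrier is. But which barrier? Does the kind of energy change the number? Does it matter where the count begins?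

For the first number, energies are gas-phase electronic energy, measured from the isolated molecules, unless said otherwise. OrbMol v2 (a neural network potential) gave geometries and energies. On that footing, the saddle point carries a 2.7 kcal/mol barrier above the separate molecules, in electronic energy. The barrier is that of one starting conformer.

Now the kind of energy. Treating low modes after Grimme places each vibration's entropy between that of a harmonic oscillator and that of a free rotor, the softer the vibration the closer to the rotor, while zero-point energy and enthalpy stay harmonic. Next comes a 14.5 kcal/mol barrier above the isolated molecules, in free energy (1 atm, 298 K, low modes treated after Grimme). On the scale of free energy, the barrier from the separated molecules is 11.8 kcal/mol above its value in electronic energy.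

That leaves the zero of the count. The two partners can also be counted as a pair. Taken that way, the saddle point carries a 15.2 kcal/mol barrier above the complex of both partners, in electronic energy. The electronic barrier is 12.5 kcal/mol higher from the two partners' complex than from the separate molecules. The final number for this saddle point is a 16.5 kcal/mol barrier above the complex of both partners, in free energy. The potential mimics ωB97M-V in def2-TZVPD.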